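Which bonds have to be made, and which have to give way, in `Cl[C:6]([CH:2]=[CH2:7])=[CH2:5].C[CH:1]=[S:3]>>C[C@@H:1]1[CH2:5][C:6](Cl)=[CH:2][CH2:7][S:3]1`? The step drawn here, read from left to right, is a hetero-Diels-Alder reaction of a diene with a thiocarbonyl compound. You make two new bonds: C5-C1 forms and C7-S3 forms. What are the partners? The diene `[CH2:7]=[CH:2][C:6](=[CH2:5])Cl` is a chain of four carbons, C5, C6, C2 and C7, with methylene ends at C5 and C7 and a chlorine on the inner carbon C6. In `C[CH:1]=[S:3]`, C1 carries a methyl group and a hydrogen and is double-bonded to S3. What gives way? C1-S3 drops to a single bond, C5-C6 drops to a single bond, and C2-C7 drops to a single bond, while C6-C2 rises to a double bond. What is new in `C[C@@H:1]1[CH2:5][C:6](Cl)=[CH:2][CH2:7][S:3]1`? It has a six-membered ring containing sulfur: S3 now bears C1 and C7, and C1 bears the methyl group, a hydrogen, C5 and S3. Counted from the separated molecules: electronic energies, gas phase, geometries from B3LYP-D3(BJ)/def2-SVP throughout. Between M06-2X/def2-TZVP and ωB97M-V/def2-TZVP this step's barrier moves by +1.0 kcal/mol: from 9.2 kcal/mol to 10.2 kcal/mol. In its class 148 steps are computed alike, median move +0.6 kcal/mol; eight of ten moves range from -0.5 kcal/mol to +1.2 kcal/mol: this step lies inside that span. The class's median move, +0.6 kcal/mol, is smaller than the allowance, so it is the allowance that counts; take the barrier at M06-2X/def2-TZVP of a next step computed alike and add the median of its class; the barrier at ωB97M-V/def2-TZVP should lie within 1.1 kcal/mol of that: among the steps counted the allowance covered eight of ten or more. Left as it stands, this step's 9.2 kcal/mol at M06-2X/def2-TZVP lies 1.0 kcal/mol from its barrier at ωB97M-V/def2-TZVP; the sum comes to 9.8 kcal/mol with the median, 0.4 kcal/mol away: within the allowance. The 148 steps counted do not include this step.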